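A: Read the structures as drawn. The hydrogen member is `[H]/[N:4]=[C:3](C)/[CH:9]=[CH:8]/N` and the methyl member is `C/[N:4]=[C:3](C)/[CH:9]=[CH:8]/N`. N4 is doubly bonded to C3, C3 bears a methyl group, and the chain runs on over C9 to C8, which bears an amino group.

B: And the products?

A: `C[C:3]1=[CH:9][C@H:8](N)[NH:4]1` and `C[N:4]1[C:3](C)=[CH:9][C@H:8]1N`. The C8-N4 bond forms, which makes a four-membered ring in each product. C9-C8 drops to a single bond, C3-C9 rises to a double bond, C3-N4 drops to a single bond.

B: Where does the varied group sit?

A: On N4 itself, one of the two atoms that gain the new bond. Nothing else is changed.

B: What would one expect from that alone?

A: The forecaster reasoned that the two chain ends must twist toward each other to join. It reasoned that a methyl group on the nitrogen would meet the amino group and the hydrogen on the other terminus more closely than a hydrogen would. It thought that the group would also come to eclipse its neighbours on both sides in the developing ring.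

B: Any electronic argument?

A: The forecaster judged the extra donation from a methyl group to be of no help. It thought that a nitrogen bearing hydrogen would pyramidalise more readily. The forecaster expected the hydrogen member to have the lower barrier, and it expected the gap to be a matter of contacts between groups that would still be some distance apart.

B: Conventions, please.

A: Here energies are given in electronic energy at B3LYP-D3/TZVP in the gas phase, unless something else is named, and a barrier is counted from the reactant as the data set optimised it on its own. The energies are the RGD1 data set's own, at B3LYP-D3/TZVP; the set assigned each saddle point to its reaction with a trained classifier and reports no path followed from any of them at a DFT level; bond orders and charges are ours, at B3LYP-D3(BJ)/def2-SVP on the data set's geometries.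

B: Which member, then?

A: The blind forecast that the hydrogen member would have the lower barrier does not hold: the barrier in electronic energy at B3LYP-D3/TZVP in the gas phase (above the reactant as the data set optimised it on its own) for the hydrogen member, 35.7 kcal/mol, is higher than that for the methyl member, 33.3 kcal/mol.

B: And the size of the gap?

A: On that, the blind forecast of 2.0 kcal/mol for the gap by which the hydrogen member would lie below the other, both barriers taken in electronic energy at B3LYP-D3/TZVP in the gas phase (above the reactant as the data set optimised it on its own), came out 4.4 kcal/mol too large. Put from one member to the other, the barrier in electronic energy at B3LYP-D3/TZVP in the gas phase (above the reactant as the data set optimised it on its own) of the methyl member lies 2.4 kcal/mol below that of the hydrogen member.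

B: Now the saddle points. The group stands on N4. The bond to ask about is C8-N4.

A: In the optimised structures C8-N4 at the transition state of the hydrogen member, 2.00 Å, and that bond at the transition state of the methyl member, 2.02 Å, are about the same.

B: Where does each saddle point lie between its two sides?

A: The calculation finds that the transition state is central in both members.

B: That leaves the product side.

A: For the two ring closures, the reaction energy in electronic energy at B3LYP-D3/TZVP in the gas phase (between the molecules of the two sides, each as the data set optimised it on its own) for the methyl member, 21.5 kcal/mol, is lower than that for the hydrogen member, 25.0 kcal/mol.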